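Read the reactant `C1[N:5]([CH:8]=[O:7])[C@H:3]1[CH3:2]` as it is drawn. It is a three-membered ring holding the nitrogen N5, a ring methylene and the ring carbon C3. N5 carries a formyl group, made of the carbon C8 and the oxygen O7. C3 carries a methyl group, whose carbon is C2, and H2 is one of the methyl hydrogens. The product `C1[N:5]=[CH:8][O:7][CH2:2][CH2:3]1` is a six-membered ring in which O7 is bonded to C2 and N5 is double-bonded to C8.

Setting the two drawings side by side gives the list of changes. C3-N5 breaks, which opens the small ring. C2-H2 breaks and C3-H2 forms, so the hydrogen sits on the neighbouring carbon in the product. C2-O7 forms and closes the new ring. Within the formyl unit, C8-O7 drops to a single bond and N5-C8 rises to a double bond. The six reacting atoms make up a ring at the transition state.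

What would one guess from the drawings alone? The forecaster reasoned that opening the small ring would leave C3 short of electrons. It thought that H2 would relieve that shortage, and that the shortage would thereby be handed on to C2. The forecaster argued that O7 could attack C2 only once that carbon had become short of electrons, so it expected the hydrogen shift to be further along than the ring closure. The forecaster therefore expected a partly made bond from C3 to H2 and a still long contact between C2 and O7. On the barrier, the forecaster judged that the formyl group would weaken the push of the nitrogen into the breaking bond. It also held that the methyl group would give the developing positive charge at C3 only limited support, and that the oxygen would have an awkward approach to C2. It expected a cost like that of breaking a carbon-nitrogen bond with no new bond to pay for it.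

Now the saddle point itself. The calculation gives 1.30 Å for C3-H2 and 2.30 Å for C2-O7 and 1.36 Å for C2-H2 and 2.16 Å for C3-N5 at the transition state. On the new bond to hydrogen: the forecast of 1.40 Å for C3-H2 came out 0.10 Å too long, which counts as a hit. On the ring-closing contact: the forecast of 2.00 Å for C2-O7 came out 0.30 Å too short.

How far has each bond come? A word on the measures is needed here: the bond orders are of Wiberg's kind, in the IAO basis and the charges are IAO charges, at B3LYP-D3(BJ)/def2-SVP on the data set's geometries. For the two forming bonds the calculation finds that C3-H2 has made 50% of its change in bond order at the transition state, and C2-O7 has made 21% of its change in bond order. On which of the two is further along: the blind forecast that C3-H2 would be further along than C2-O7 at the transition state holds: C3-H2 is further along than C2-O7 at the transition state. For the two breaking bonds, C2-H2 has made 56% of its change in bond order at the transition state, and C3-N5 has made 81% of its change in bond order. The ring opening can be set against the hydrogen shift and the closure: at the transition state, C3-N5 is further along than C3-H2, and at the transition state, C3-N5 is further along than C2-O7. As an overall measure, the four forming and breaking bonds have made 52% of their change in bond order on average at the transition state, and the saddle point is central.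

Where does the charge sit when C3-N5 is this stretched? The calculation gives N5 with a charge of -0.25 e in the reactant as the data set optimised it and O7 with a charge of -0.42 e. At the saddle point it gives N5 with a charge of -0.42 e at the transition state and O7 with a charge of -0.54 e. The methyl carbon is described by C2 with a charge of -0.40 e in the reactant as the data set optimised it, set beside C2 with a charge of -0.18 e at the transition state.

That leaves the energies, and their convention comes before them: unless something else is named, an energy here is an electronic energy at ωB97X-D3/def2-TZVP in the gas phase, and a barrier is counted from the reactant as the data set optimised it. The energies at ωB97X-D3/def2-TZVP are those of the data set of Grambow, Pattanaik and Green; the set checked that the motion of the imaginary mode fits the bonds that change and reports no path followed down from the saddle point; bond orders, charges and any energy named at B3LYP-D3(BJ)/def2-SVP are ours, on the data set's geometries. The climb comes out of the calculation as a 66.1 kcal/mol barrier in electronic energy at ωB97X-D3/def2-TZVP in the gas phase (above the reactant as the data set optimised it). On the height: the blind forecast of 75.0 kcal/mol for the barrier in electronic energy at ωB97X-D3/def2-TZVP in the gas phase (above the reactant as the data set optimised it) came out 8.9 kcal/mol too high. Comparing the two sides, the calculation gives a reaction energy of -11.2 kcal/mol in electronic energy at ωB97X-D3/def2-TZVP in the gas phase (between the two sides as the data set optimised them). For the back reaction the calculation gives a reverse barrier of 77.3 kcal/mol in electronic energy at ωB97X-D3/def2-TZVP in the gas phase (above the product as the data set optimised it).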